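The labels in `COC(=O)[CH:9]=[N+:4]=[N-:2].C[C:3](C(=O)C(F)(F)F)=[CH2:8]>>COC(=O)[C@@H:9]1[N:4]=[N:2][CH2:8][C@:3]1(C)C(=O)C(F)(F)F` name what has to change. Two bonds form, C9-C3 and N2-C8. C9-N4 drops to a single bond, and C3-C8 drops to a single bond. C9 carries the ester group and a hydrogen, C3 carries a methyl group and a ketone carbonyl bearing the trifluoromethyl group, and C8 is a methylene end. In the product, C9, N4, N2, C8 and C3 make up a five-membered ring.

As drawn, from left to right, this step is a 1,3-dipolar cycloaddition of a diazo compound to an alkene.

What is the height of the barrier to this step? Is that height a single number, or does it shift with the kind of energy quoted and with the level of theory?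

A height needs a convention, and the one used here is this: what follows is electronic energy at ωB97M-V/def2-TZVP on geometries from B3LYP-D3(BJ)/def2-SVP in the gas phase, with each barrier counted from the separated molecules, wherever nothing else is named. On that footing, the saddle point stands at an 18.7 kcal/mol barrier at ωB97M-V/def2-TZVP//B3LYP-D3(BJ)/def2-SVP in the gas phase, in electronic energy, above the separated molecules.

What becomes of that height when the kind of energy changes, one term at a time? The calculation places the saddle point at a 20.2 kcal/mol barrier at ωB97M-V/def2-TZVP//B3LYP-D3(BJ)/def2-SVP in the gas phase, in electronic energy with zero-point energy, above the separated molecules. Enthalpy brings a 19.5 kcal/mol barrier at ωB97M-V/def2-TZVP//B3LYP-D3(BJ)/def2-SVP in the gas phase, in enthalpy, above the separated molecules. For free energy, the height comes out as a 34.2 kcal/mol barrier at ωB97M-V/def2-TZVP//B3LYP-D3(BJ)/def2-SVP in the gas phase, in free energy (harmonic, 1 atm), above the separated molecules.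

Free energy carries two further choices: the treatment of low modes and the standard state. With the low modes treated the other way, the saddle point has a 34.8 kcal/mol barrier at ωB97M-V/def2-TZVP//B3LYP-D3(BJ)/def2-SVP in the gas phase, in free energy (low modes after Grimme, 1 atm), above the separated molecules.

The standard state is the reference condition at which each species enters a free energy, a chosen concentration for dissolved species and a chosen pressure for gases. With concentration as the reference, the step has a 32.3 kcal/mol barrier at ωB97M-V/def2-TZVP//B3LYP-D3(BJ)/def2-SVP in the gas phase, in free energy (harmonic, 1 M), above the separated molecules. Its counterpart for the other treatment of low modes is a 32.9 kcal/mol barrier at ωB97M-V/def2-TZVP//B3LYP-D3(BJ)/def2-SVP in the gas phase, in free energy (low modes after Grimme, 1 M), above the separated molecules.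

Which height does each level of theory give when the structures stay fixed? Across the levels, one set of structures, the saddle point and the minima on both sides as optimised at B3LYP-D3(BJ)/def2-SVP, gives a barrier in electronic energy above the separated molecules in the gas phase of 12.8 kcal/mol at B3LYP-D3(BJ)/def2-SVP, 16.8 kcal/mol at PBE0-D3(BJ)/def2-TZVP, 19.0 kcal/mol at ωB97X-D/6-311+G(d,p) and 18.7 kcal/mol at ωB97M-V/def2-TZVP.

How do two of these levels stand against the level that supplied the geometries? Set against B3LYP-D3(BJ)/def2-SVP, PBE0-D3(BJ)/def2-TZVP//B3LYP-D3(BJ)/def2-SVP raises the barrier, counted from the separated molecules, by 4.0 kcal/mol; both barriers are in electronic energy in the gas phase. In the second case, set against B3LYP-D3(BJ)/def2-SVP, ωB97X-D/6-311+G(d,p)//B3LYP-D3(BJ)/def2-SVP raises the barrier, counted from the separated molecules, by 6.2 kcal/mol; both barriers are in electronic energy in the gas phase.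

Where does the step lead once the ring is closed? The path ends with a reaction energy of -13.9 kcal/mol at B3LYP-D3(BJ)/def2-SVP in the gas phase, in electronic energy, between the minima at the two ends of the path. The calculation also gives a reaction energy of -22.6 kcal/mol at ωB97M-V/def2-TZVP//B3LYP-D3(BJ)/def2-SVP in the gas phase, in electronic energy, between the minima at the two ends of the path.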